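`C[N+:9](=[CH2:1])[C-:10](C1CC1)[CH:8]=[C:6](C)[CH3:7]`

H7-C1 and H7-C7 are the bonds to track in `C[N+:9](=[CH2:1])[C-:10](C1CC1)[CH:8]=[C:6](C)[CH3:7]>>C[N:9]([CH3:1])/[C:10](C1CC1)=[CH:8]\[C:6](C)=[CH2:7]`. The step drawn here, read from left to right, is a [1,6] shift of hydrogen from a methyl group, cis to the dipole on the far carbon of the vinyl group, to the methylene end of a vinyl azomethine ylide, giving an N-methyl-1-aminodiene. H7-C1 is the one bond that has to form, and H7-C7 is the one that has to break. Left side now, the ylide. It is a single molecule with formal charges of opposite sign on two neighbouring atoms: plus on N9, minus on C10. C1 is a methylene carbon, doubly bonded to N9. C7 is a methyl carbon attached to C6, and H7 is one of its three hydrogens. Right side: a single neutral molecule, the aminodiene, with no formal charges anywhere. H7-C1 is the new bond, and it makes C1 a methyl carbon on N9. H7-C7 is gone, which leaves C7 as a methylene end with two hydrogens. The heavy-atom skeleton is redrawn as well. N9-C1 drops to a single bond. C8-C10 rises to a double bond. C6-C8 drops to a single bond. C7-C6 rises to a double bond. At the reacting atoms, C10 bears a cyclopropyl ring, C6 a second methyl group, and N9 a further methyl group. Across C8-C10 the right side is drawn with N9 and C6 cis. Everything here is at B3LYP-D3(BJ)/def2-SVP in the gas phase, the geometries and harmonic frequencies too; throughout this class one molecule becomes another; a reaction energy here is the product side's energy less the reactant side's, taken between the reactant and the product, each at its lowest located minimum; ideal gases, 1 atm for each species, 298.15 K: so the free energies are defined; the entropy term is the step's change of entropy times minus the temperature, and entropy that is lost gives that term a plus sign. For this step the calculation gives a reaction energy of -20.6 kcal/mol in electronic energy and of -20.4 kcal/mol in free energy: its correction is +0.2 kcal/mol. The correction splits into +0.6 kcal/mol from zero-point energy and thermal enthalpy and -0.4 kcal/mol from the entropy term. For the 17,607 computed steps of whatever class in which one molecule becomes another, the largest with 26 non-hydrogen atoms, the corrections have +0.1 kcal/mol as their median, and four in five of them lie from -1.6 kcal/mol to +3.1 kcal/mol; for a step whose class is not counted, that gives the rule by the count of molecules: the electronic reaction energy as it stands, margin 3.0 kcal/mol. +1.4 kcal/mol is the median correction of 127 counted steps of this one class; four in five of them lie from +0.3 kcal/mol to +2.5 kcal/mol; the step told here stands under that range. The class's rule gives a further step's reaction energy in free energy as its electronic reaction energy plus 1.4 kcal/mol, and its margin is 1.1 kcal/mol, that range's farthest reach from its median, which covers at least four in five of the counted steps; it is the correction's spread that the margin measures: how accurate the reaction energy is at this level is another matter; the class's margin, 1.1 kcal/mol, is more than half of its median correction's 1.4 kcal/mol: the class's rule tells the sign of the correction rather than its size. On this step the rule by the count of molecules adds nothing: -20.6 kcal/mol against -20.4 kcal/mol computed, 0.2 kcal/mol apart, inside the count's margin of 3.0 kcal/mol. With the class's median instead, -20.6 kcal/mol plus 1.4 kcal/mol makes -19.2 kcal/mol, 1.2 kcal/mol away from the computed -20.4 kcal/mol, outside the class's margin of 1.1 kcal/mol; here the rule by the count of molecules comes nearer.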